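The forecaster could see the structures and the bonds that change, and it could see no number of the calculation. Every energy and every length had to be reasoned out from the drawing alone. The drawing is this: `COC(=O)Oc1ccc(-[n:2]2[n:3][n:6][c:9](C)[n:5]2)cc1>>COC(=O)Oc1ccc([N-:2][N+:5]#[C:9]C)cc1.[N:3]#[N:6]`. As drawn, from left to right, this step is a loss of dinitrogen from a 2,5-disubstituted tetrazole to a nitrile imine.

What can anyone read off it? The ring of the reactant has five atoms. Going round it one meets N2, N3, N6, C9 and N5. An aryl ring stands on N2, and a carbonate group sits opposite N2 on that aryl ring. A methyl group stands on C9. As drawn, C9-N6 and N2-N3 break, so N3 and N6 leave as dinitrogen. The chain of N2, N5 and C9 stays behind as `C[C:9]#[N+:5][N-:2]c1ccc(OC(=O)OC)cc1`, with a formal negative charge on N2 and a formal positive charge on N5.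

Three things need knowing from here: how high the step is, how long the two breaking bonds are at the transition state, and where on the path that transition state sits.

On the height, the forecaster reasoned that the ring would be stable. It thought that breaking two ring bonds at once would be costly, and that the cost would be repaid only once the nitrogen triple bond had formed. The forecaster expected the carbonate group to ease the climb slightly. It expected the methyl group on C9 to give a slight help of its own.

On the lengths, the forecaster mistook C9-N6 for the weaker ring bond, though in such a tetrazole the nitrogen-nitrogen bond N2-N3 is the weaker of the two. It thought that C9 would readily develop its triple bond to N5. On that reasoning, C9-N6 should be stretched further than N2-N3 at the transition state.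

On the place along the path, the forecaster reasoned that the products would lie above the reactant in energy, and that the transition state would resemble them and lie late.

Each of these claims now needs its number, and a height means nothing until its terms are fixed: what follows is free energy (low modes after Grimme, 1 M) at ωB97M-V/def2-TZVP on geometries from B3LYP-D3(BJ)/def2-SVP in the gas phase wherever nothing else is named, with each barrier counted from the reactant at its lowest located minimum. How high is the step, then? The calculation arrives at a barrier of 42.6 kcal/mol in free energy (low modes after Grimme, 1 M) above the reactant at its lowest located minimum at ωB97M-V/def2-TZVP//B3LYP-D3(BJ)/def2-SVP in the gas phase. The blind forecast of 37.0 kcal/mol for the barrier in free energy (low modes after Grimme, 1 M) above the reactant at its lowest located minimum at ωB97M-V/def2-TZVP//B3LYP-D3(BJ)/def2-SVP in the gas phase came out 5.6 kcal/mol too low.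

What separates the two sides of the drawing? Here the calculation has an 8.2 kcal/mol reaction energy in free energy (low modes after Grimme, 1 M) between the separate, relaxed molecules of the two sides at ωB97M-V/def2-TZVP//B3LYP-D3(BJ)/def2-SVP in the gas phase.

Now the geometry. What length does C9-N6 have on the way over? The path opens with C9-N6 at 1.36 Å at the reactant end of the path and arrives at C9-N6 at 1.78 Å at the transition state. The forecast of 2.05 Å for C9-N6 came out 0.27 Å too long.

And N2-N3? The optimised structures have N2-N3 at 1.33 Å at the reactant end of the path and then N2-N3 at 2.19 Å at the transition state. The forecast of 1.85 Å for N2-N3 came out 0.34 Å too short.

A length alone leaves open how much of a bond remains, and a bond order needs a definition before it can answer that: bond orders are Wiberg bond orders in the IAO basis and charges are IAO charges, at B3LYP-D3(BJ)/def2-SVP. What is left of the two breaking bonds? The bond order of N2-N3 at the transition state, 0.31, is smaller than that of C9-N6, 0.54. And what of the bonds that gain order on the way? Beside those two stand a bond order of 1.90 for C9-N5 at the transition state and a bond order of 2.51 for N3-N6.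

What does the atom bearing the aryl ring carry? On N2 the path has a charge of 0.15 e on N2 at the reactant end of the path and then a charge of -0.18 e on N2 at the transition state.

Is this one event or a sequence of events? Along the path the bonds change in one stage, with a synchronicity of 0.88 at the transition state.

The last question is where the transition state sits, and that asks how far each breaking bond has come. C9-N6 stands at 60% of its change in bond order at the transition state, and N2-N3 stands at 76% of its change in bond order. On average the two breaking bonds stand at 68% of their change in bond order. The blind forecast that the transition state would be late holds: this is a late transition state.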